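Here are the bonds to make and break, straight from the drawing: `O=S(N1C(=O)[C@@H]([CH:3]1)CC)(c1ccc(C)cc1)=O.[CH:1](C(=O)OC)=[CH2:6]>>O=S(c1ccc(cc1)C)(N1[C@@H:3]([C@H](C1=O)CC)[CH2:6][CH:1]C(OC)=O)=O`. C3-C6 forms, no bond breaks, and C6-C1 becomes single. What happens here is an addition of a carbon radical to an alkene with an acceptor group.

Now the neighbours. The substrate is a four-membered ring holding a carbonyl group and a nitrogen, and that nitrogen carries a sulfonyl group with a methyl-bearing benzene ring. C3 is the ring carbon with the open valence: it holds one hydrogen and is bonded to the nitrogen and to the ring carbon bearing the ethyl group. The methyl acrylate brings C6, a methylene end, and C1, which carries the ester group. In the product, C1 is the carbon with the open valence, right beside the ester group, and C6 is a methylene link between C1 and C3.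

So what do I want to know? How close do C3 and C6 stand at the transition state? How far has the double bond opened there? What does the climb cost, and where does the step finish?

The methyl acrylate in the reactants has C6-C1 measuring 1.32 Å at the start of the path. At the saddle point, the calculation gives C3-C6 measuring 2.32 Å at the saddle, next to C6-C1 measuring 1.35 Å at the saddle point. The product has C3-C6 of length 1.54 Å at the path's product end, next to C6-C1 measuring 1.49 Å at the product end of the path.

Now for the cost. One note on the energies: the zero is the complex of both partners, with gas-phase electronic energy. OrbMol v2 (a neural network potential) produced both geometries and energies. The calculation finds a 4.8 kcal/mol barrier for this addition. For the whole step, it arrives at a reaction energy of -27.5 kcal/mol between the minima at either end. The start is one located arrangement of the partners, in one conformer, which need not be the lowest. The potential mimics ωB97M-V/def2-TZVPD.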